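In `CC[N:7](/[CH:6]=[N:9]/c1ccccc1Cl)[C:8](C)=O>>CC/[N:7]=[CH:6]/[N:9](c1ccccc1Cl)[C:8](C)=O`, the bond C8-N9 has to form and the bond C8-N7 has to break. The step drawn here, read from left to right, is a 1,3-shift of an acyl group between the two nitrogens of an amidine.

The drawn structures give the rest of the bookkeeping. C8 is the carbonyl carbon of the acetyl group, and it keeps its methyl group and its oxygen while it changes nitrogens. N7 carries the ethyl group, N9 carries the chlorinated phenyl ring, and neither group moves. C6 bears one hydrogen and stands between the two nitrogens. In the drawing, N7-C6 rises to a double bond and C6-N9 drops to a single bond.

The saddle point and the minima on both sides were optimised at B3LYP-D3(BJ)/def2-SVP. Every other level in this discussion is a single point on those geometries. Two questions are open. How high is the barrier to carrying the acetyl group across, and how far does that number differ from level to level? Which level is right lies outside what such a comparison can show.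

For the energies of this case, the level is B3LYP-D3(BJ)/def2-SVP in the gas phase, the energies are given in electronic energy and a barrier is counted from the reactant at its lowest located minimum, unless something else is named. The calculation gives the step a barrier of 38.8 kcal/mol above the reactant at its lowest located minimum, in electronic energy at B3LYP-D3(BJ)/def2-SVP in the gas phase. The single point with another basis set returns a barrier of 39.0 kcal/mol above the reactant at its lowest located minimum, in electronic energy at B3LYP-D3(BJ)/def2-TZVP//B3LYP-D3(BJ)/def2-SVP in the gas phase. Keeping that basis set and taking another density functional yields a barrier of 39.9 kcal/mol above the reactant at its lowest located minimum, in electronic energy at ωB97X-D/def2-TZVP//B3LYP-D3(BJ)/def2-SVP in the gas phase. The remaining single point, where functional and basis set both differ from those of the geometry's own level, returns a barrier of 42.1 kcal/mol above the reactant at its lowest located minimum, in electronic energy at M06-2X/6-31G(d)//B3LYP-D3(BJ)/def2-SVP in the gas phase.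

The two ends of the step are treated in the same way, on the same two minima. The geometry's own level has a reaction energy that comes to 4.6 kcal/mol between the reactant and the product, each at its lowest located minimum, in electronic energy at B3LYP-D3(BJ)/def2-SVP in the gas phase. With the other basis set, the calculation arrives at a reaction energy that comes to 4.3 kcal/mol between the reactant and the product, each at its lowest located minimum, in electronic energy at B3LYP-D3(BJ)/def2-TZVP//B3LYP-D3(BJ)/def2-SVP in the gas phase. The next single point brings a reaction energy that comes to 4.1 kcal/mol between the reactant and the product, each at its lowest located minimum, in electronic energy at ωB97X-D/def2-TZVP//B3LYP-D3(BJ)/def2-SVP in the gas phase. The remaining one brings a reaction energy that comes to 4.8 kcal/mol between the reactant and the product, each at its lowest located minimum, in electronic energy at M06-2X/6-31G(d)//B3LYP-D3(BJ)/def2-SVP in the gas phase.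

That leaves the barrier at each single point set against the barrier at the geometry's own level, taken in the same sequence. For the basis set alone, in electronic energy in the gas phase, the change from B3LYP-D3(BJ)/def2-SVP to B3LYP-D3(BJ)/def2-TZVP//B3LYP-D3(BJ)/def2-SVP moves the barrier, counted from the reactant at its lowest located minimum, by 0.2 kcal/mol: the two values count as about the same. For the second single point, in electronic energy in the gas phase, the change from B3LYP-D3(BJ)/def2-SVP to ωB97X-D/def2-TZVP//B3LYP-D3(BJ)/def2-SVP raises the barrier, counted from the reactant at its lowest located minimum, by 1.1 kcal/mol. For the third, in electronic energy in the gas phase, the change from B3LYP-D3(BJ)/def2-SVP to M06-2X/6-31G(d)//B3LYP-D3(BJ)/def2-SVP raises the barrier, counted from the reactant at its lowest located minimum, by 3.3 kcal/mol.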